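`FC(F)[C:4]1=[CH:1][C:8](=[O:6])[C:3](=[O:7])[O:2]1>>FC(F)[C:4]([CH:1]=[C:8]=[O:6])=[O:2].[C-:3]#[O+:7]`

`CC[C:4]1=[CH:1][C:8](=[O:6])[C:3](=[O:7])[O:2]1>>CC[C:4]([CH:1]=[C:8]=[O:6])=[O:2].[C-:3]#[O+:7]`

Each of the two reactions drawn here, read from left to right, is a loss of carbon monoxide from a furan-2,3-dione to an alpha-oxoketene.

The single change between the two structures is the group on C4: a difluoromethyl group in the difluoromethyl member, an ethyl group in the ethyl member. Each reactant is a five-membered ring of O2, C3, C8, C1 and C4, with C3 carrying the carbonyl oxygen O7, C8 the carbonyl oxygen O6, C1 a hydrogen, and a double bond between C1 and C4. In both members two bonds break, O2-C3 and C3-C8, and no bond forms; the ring opens and C3 leaves with O7. C1-C4 drops to a single bond, C8-C1 rises to a double bond, O2-C4 rises to a double bond, and C3-O7 rises to the triple bond of carbon monoxide. The varied group sits on C4, an atom in neither breaking bond; C4 is bonded to O2, which loses its bond to C3. The products are carbon monoxide, from C3 and O7, and an alpha-oxoketene, an open chain in which C4 carries the varied group and the ketone oxygen O2, and C1 links C4 to the ketene carbon C8, which carries O6.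

A gap is called only where it is larger than 1.0 kcal/mol; electronic energy and the level B3LYP-D3(BJ)/def2-SVP hold for every barrier here; for either member a barrier is the height above the reactant at its lowest located minimum; no structure is optimised anew in the solvent model: the geometries are the gas-phase ones. In the gas phase, the difluoromethyl member has a barrier of 23.9 kcal/mol and the ethyl member one of 27.0 kcal/mol; between the two lies a gap of 3.1 kcal/mol, the difluoromethyl member being the lower. In a conductor-like polarizable continuum model of toluene one finds a barrier of 25.4 kcal/mol for the difluoromethyl member and of 28.8 kcal/mol for the ethyl member: the two lie 3.4 kcal/mol apart, and the difluoromethyl member has the lower barrier. The difluoromethyl member's barrier moves by +1.5 kcal/mol from the gas phase to the conductor-like model of toluene, the ethyl member's by +1.8 kcal/mol; the gap, the ethyl member's barrier less the difluoromethyl member's, goes from +3.1 kcal/mol to +3.4 kcal/mol: a move of 0.3 kcal/mol. Across 345 counted pairs of 238 reactions in this class, the sizes of the moves have these medians: 1.6 kcal/mol for a barrier, 0.2 kcal/mol for a gap; for eight of ten gaps the move is 0.5 kcal/mol or less; 196 of the pairs have a gap that is called in the gas phase: in the conductor-like model of toluene the order is kept in 185 of these, turned round in none and too close to call in 11; this pair is among those counted. Turning to a further pair of the class, carry the gap over from the gas phase to the conductor-like model of toluene unchanged and allow 0.5 kcal/mol, which covers eight cases of ten; the barriers themselves move at least twice as far: 1.6 kcal/mol in the median against 0.2 kcal/mol; how true the continuum model is lies outside these numbers. This pair's own move of the gap, 0.3 kcal/mol, lies within the 0.5 kcal/mol of eight in ten; and the order stands: the lower barrier is the difluoromethyl member's in the gas phase and in the conductor-like model of toluene.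

How often such an estimate holds was counted on some computed cases of the class; for further cases it may hold less often.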